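`Brc1ccc([C@@H:3]2[CH:4]=[CH:2][O:7]2)cc1>>Brc1ccc(/[CH:3]=[CH:4]\[CH:2]=[O:7])cc1`

`C[Si](C)(C)[C@H:3]1[CH:4]=[CH:2][O:7]1>>C[Si](C)(C)/[CH:3]=[CH:4]\[CH:2]=[O:7]`

One class holds both reactions shown: taken from left to right as drawn, either one is a four-electron ring opening of a 2H-oxete.

Both reactions change the same atoms, C3, C4, C2 and O7, in the same way. Each left-hand side is a four-membered ring that holds one oxygen and one carbon-carbon double bond. In that ring O7 is bonded to C2 and to C3, and the double bond lies between C2 and C4. Each right-hand side is an open chain with an aldehyde at one end, and the ring is gone. O7-C3 breaks, and no new bond joins two atoms that were unbonded on the left. O7-C2 rises to a double bond, which makes C2 the aldehyde carbon. C4-C3 rises to a double bond, and C2-C4 drops to a single bond. The one group that is changed stands on C3: a benzene ring bearing bromine in the 4-bromophenyl member, and a silicon atom bearing three methyl groups in the trimethylsilyl member. On both sides of both reactions that group sits directly on C3, an atom whose bonds change. In the 4-bromophenyl member the bromine stands on the ring position opposite the carbon attached to C3.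

Lower means more negative or less positive, and a lower member is named only where the two differ by more than 1.0 kcal/mol; the same structures, those optimised in the gas phase, are used in both media; neither the kind of energy nor the level changes: each number is an electronic reaction energy at B3LYP-D3(BJ)/def2-SVP; a reaction energy is, for both members, the difference between the reactant and the product, each at its lowest located minimum, left-hand side subtracted from right-hand side.

The 4-bromophenyl member has a reaction energy of -30.9 kcal/mol in the gas phase, the trimethylsilyl member one of -30.0 kcal/mol; neither is named as the lower, since 0.9 kcal/mol is too close to call.

In a conductor-like polarizable continuum model of acetonitrile the reaction energy of the 4-bromophenyl member is -31.0 kcal/mol and that of the trimethylsilyl member -29.9 kcal/mol; the two differ by 1.1 kcal/mol, with the 4-bromophenyl member the lower.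

The difference, the trimethylsilyl member's reaction energy less the 4-bromophenyl member's, is itself a reaction energy: that of a formal exchange, the trimethylsilyl member's reaction run forwards and the 4-bromophenyl member's run backwards.

The shifts from the gas phase to the conductor-like model of acetonitrile are -0.1 kcal/mol (the 4-bromophenyl member) and +0.1 kcal/mol (the trimethylsilyl member): the difference goes from +0.9 kcal/mol to +1.1 kcal/mol, a change of 0.2 kcal/mol.

Within the class (368 counted pairs from 264 reactions), this change of medium shifts a reaction energy by 1.0 kcal/mol and the difference within a pair by 0.6 kcal/mol, median sizes; in eight pairs out of ten the difference changes by at most 1.1 kcal/mol; ranking is possible in the gas phase for 303 pairs: in the conductor-like model of acetonitrile the ranking comes out the same in 289, opposite in none, too close to call in 14; this pair was itself counted.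

If the pair is a new one of this class, estimate the difference in the conductor-like model of acetonitrile by the one in the gas phase; eight times out of ten the two lie within 1.1 kcal/mol; in 289 of the 303 ranked pairs the lower member stays the same; single reaction energies are shifted more, but less than twice as much: 1.0 kcal/mol against 0.6 kcal/mol in the median; what is measured is the change of medium, not the error of the continuum model.

This pair: a change of 0.2 kcal/mol in the difference, within the 1.1 kcal/mol that covers eight pairs in ten; in the gas phase no lower member can be named, while in the conductor-like model of acetonitrile the 4-bromophenyl member lies lower.

How often such an estimate holds was counted on some computed cases of the class; for further cases it may hold less often.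

With the geometries unchanged, a better level, ωB97M-V/def2-TZVP, gives gas-phase reaction energies of -22.5 kcal/mol for the 4-bromophenyl member and -25.4 kcal/mol for the trimethylsilyl member. By those values the trimethylsilyl member has the lower reaction energy. In acetonitrile, by the same solvent shifts as above, they become -22.6 kcal/mol for the 4-bromophenyl member and -25.3 kcal/mol for the trimethylsilyl member, so there the trimethylsilyl member has the lower reaction energy, the reverse of the order found above.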